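In `NO[C:2](=O)[CH2:8][CH2:9][CH:4]=O` the ester carbon C2 carries a carbonyl oxygen and an oxygen that leads on to an amino group. C2 is bonded to the methylene carbon C8, C8 to the methylene carbon C9, and C9 to the aldehyde carbon C4. The two carbonyl carbons are thus held apart by a chain of two methylene groups.

What must happen to reach `[CH2:9]=[CH2:8]` and `NO[C:2](=O)[CH:4]=O`? The chain of two methylene groups has to leave. C8-C2 breaks and C9-C4 breaks, one on either side of the pair. C8-C9 rises to a double bond, which gives ethene. C2-C4 forms, so the two carbonyl carbons end up as direct neighbours in the second product.

Which shape does the saddle point take? At the transition state the reacting atoms C2, C8, C9 and C4 form a ring of four atoms. The geometries of the saddle point and of the minima on both sides were optimised at B3LYP-D3(BJ)/def2-SVP, and every other level is a single point on those structures.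

From where are the energies counted, and in what kind? Throughout, barriers are counted from the minimum at the reactant end of the path; unless something else is named they are given in electronic energy, in the gas phase, at B3LYP-D3(BJ)/def2-SVP.

How does the barrier of this step respond when the level is exchanged on the same set of structures? Take the related level without the added term to begin with: in electronic energy in the gas phase, the change from B3LYP-D3(BJ)/def2-SVP to B3LYP/def2-SVP//B3LYP-D3(BJ)/def2-SVP moves the barrier, counted from the minimum at the reactant end of the path, by 0.1 kcal/mol, which counts as about the same.

What does the remaining level do to the same quantity? Here, in electronic energy in the gas phase, the change from B3LYP-D3(BJ)/def2-SVP to ωB97M-V/def2-TZVP//B3LYP-D3(BJ)/def2-SVP raises the barrier, counted from the minimum at the reactant end of the path, by 1.9 kcal/mol.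

How high, then, is the barrier itself? According to the calculation, keeping the structures of the saddle point and of the minima on both sides as B3LYP-D3(BJ)/def2-SVP gave them, the barrier in electronic energy above the minimum at the reactant end of the path in the gas phase is 90.2 kcal/mol at B3LYP-D3(BJ)/def2-SVP, 90.4 kcal/mol at B3LYP/def2-SVP and 92.2 kcal/mol at ωB97M-V/def2-TZVP.

What does the step cost between its two end points? At the geometry's own level the computed result is a 35.2 kcal/mol reaction energy in electronic energy between the minima at the two ends of the path at B3LYP-D3(BJ)/def2-SVP in the gas phase. The single points on the same minima yield a 34.5 kcal/mol reaction energy in electronic energy between the minima at the two ends of the path at B3LYP/def2-SVP//B3LYP-D3(BJ)/def2-SVP in the gas phase. The third level gives a 35.5 kcal/mol reaction energy in electronic energy between the minima at the two ends of the path at ωB97M-V/def2-TZVP//B3LYP-D3(BJ)/def2-SVP in the gas phase.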